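Question: for the ring closure of `[H]/N=C(\N)NC#CC` to `Cc1[c-][nH+][c-](N)[nH+]1`, how high is the barrier, how long is the new bond at the saddle point, and where on the path does that saddle point lie?

The forecaster thought of an awkward approach on seeing the structures. It reasoned that the imine nitrogen would have to reach the methyl-bearing carbon of the triple bond across a short tether. The forecaster argued that the alkyne would want to stay linear while the guanidine unit would want to stay planar. Bending the alkyne was expected to cost energy, and the geometric mismatch was expected to push the barrier above that of a comparable addition between two separate molecules. The forecaster reasoned that no proton moves in this step, so the charge-separated ring should be high in energy. The step was therefore expected to be thermoneutral at best and probably uphill. From that the forecaster inferred that the transition state should look like the product, with the new bond already fairly short, the alkyne strongly bent and the ring largely made.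

Now the structures as drawn. In `[H]/[N:9]=[C:5](\N)N[C:8]#[C:6]C` the nitrogen N9 is doubly bonded to C5, C5 carries an amino group and a second nitrogen, and that nitrogen is joined to C8 of the triple bond, whose other carbon C6 bears the methyl group. N9-C6 forms, which closes a ring of five atoms in `C[c:6]1[c-:8][nH+][c-:5](N)[nH+:9]1`.

The geometry comes next. The optimised saddle point has N9-C6 measuring 2.03 Å at the transition state, and the same contact ends as N9-C6 measuring 1.40 Å at the product end of the path. On this distance, the blind forecast of 2.00 Å for N9-C6 at the transition state came out 0.03 Å too short, which counts as a hit.

To judge the electronic state of the reacting atoms a convention is needed: charges are IAO charges and bond orders are Wiberg bond orders in the IAO basis, at B3LYP-D3(BJ)/def2-SVP. The calculation finds N9-C6 with a bond order of 0.38 at the transition state, alongside C8-C6 with a bond order of 2.25 and C5-N9 with a bond order of 1.59. The attacking nitrogen carries -0.53 e on N9 at the reactant end of the path and -0.47 e on N9 at the transition state. The carbon that it attacks bears -0.09 e on C6 at the reactant end of the path and 0.03 e on C6 at the transition state. N9-C6 has covered 32% of the way to its product bond order. As for the place of the saddle point on the path, the blind forecast that the transition state would be late does not hold: the saddle point is early.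

The energies remain, and for them the level is ωB97M-V/def2-TZVP//B3LYP-D3(BJ)/def2-SVP in the gas phase and the energies are given in electronic energy, unless something else is named; a barrier is counted from the minimum at the reactant end of the path. The two ends of the path are linked by a reaction energy of -0.1 kcal/mol in electronic energy between the minima at the two ends of the path at ωB97M-V/def2-TZVP//B3LYP-D3(BJ)/def2-SVP in the gas phase. The climb to the saddle point comes out as a 21.0 kcal/mol barrier in electronic energy above the minimum at the reactant end of the path at ωB97M-V/def2-TZVP//B3LYP-D3(BJ)/def2-SVP in the gas phase. The blind forecast of 34.0 kcal/mol for the barrier in electronic energy above the minimum at the reactant end of the path at ωB97M-V/def2-TZVP//B3LYP-D3(BJ)/def2-SVP in the gas phase came out 13.0 kcal/mol too high.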